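The 4-acetylphenyl member: `CC[C@:1]1(c2ccc(C(C)=O)cc2)[CH2:4][C:6](=O)[O:9]1>>CC[C:1](c1ccc(C(C)=O)cc1)=[O:9].O=[C:6]=[CH2:4]`

The 2-methoxyphenyl member: `CC[C@@:1]1(c2ccccc2OC)[CH2:4][C:6](=O)[O:9]1>>CC[C:1](c1ccccc1OC)=[O:9].O=[C:6]=[CH2:4]`

The pair shown is made of two reactions of a single class: from left to right as drawn, a [2+2] cycloreversion of a beta-lactone to a ketene and a carbonyl compound each time.

One group separates the two: the aromatic ring on C1 carries an acetyl group in the 4-acetylphenyl member and a methoxy group in the 2-methoxyphenyl member. Each left-hand side is a single molecule with a four-membered ring. That ring is made of C1, C4, C6 and O9: C1 bears the ethyl group and the aromatic ring, C4 is a methylene carbon, C6 is a carbonyl carbon, and O9 links C6 to C1. Each right-hand side is two separate molecules: the carbonyl compound, which holds C1 and O9, and ketene, which holds C4 and C6. The C4-C1 bond is lost, and so is the O9-C6 bond. C1-O9 rises to a double bond, and C4-C6 rises to a double bond.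

On the left-hand side the aromatic ring is bonded directly to C1, an atom whose bonds change, and on the right-hand side it stays on C1, in the carbonyl compound. In the 4-acetylphenyl member the acetyl group stands on the ring carbon opposite the one bound to C1, further off from the atoms whose bonds change. In the 2-methoxyphenyl member the methoxy group stands on the ring carbon right beside the one bound to C1.

A reaction energy is, for both members, the difference between the separate, relaxed molecules of the two sides, left-hand side subtracted from right-hand side; the four reaction energies are electronic energies, computed at B3LYP-D3(BJ)/def2-SVP; reaction energies are ranked with their signs, the more negative being the lower, and not ranked at 1.0 kcal/mol or less apart; in the solvent model no structure is relaxed again: reactants and products stand as optimised in the gas phase.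

In the gas phase, 26.4 kcal/mol is computed as the reaction energy of the 4-acetylphenyl member, 28.5 kcal/mol as that of the 2-methoxyphenyl member, so that the 4-acetylphenyl member lies 2.1 kcal/mol lower.

The 4-acetylphenyl member's reaction energy in a conductor-like polarizable continuum model of acetonitrile amounts to 26.6 kcal/mol, the 2-methoxyphenyl member's to 28.1 kcal/mol: the 4-acetylphenyl member is lower in reaction energy by 1.5 kcal/mol.

The difference, the 2-methoxyphenyl member's reaction energy less the 4-acetylphenyl member's, is itself a reaction energy: that of a formal exchange, the 2-methoxyphenyl member's reaction run forwards and the 4-acetylphenyl member's run backwards.

The step from the gas phase to the conductor-like model of acetonitrile changes the reaction energy of the 4-acetylphenyl member by +0.2 kcal/mol and that of the 2-methoxyphenyl member by -0.4 kcal/mol; the difference reads +2.1 kcal/mol in the gas phase and +1.5 kcal/mol in the conductor-like model of acetonitrile and so changes by 0.6 kcal/mol.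

From 138 reactions of this class 170 pairs were formed and counted: by size, reaction energies shift by 0.4 kcal/mol in the median and differences change by 0.5 kcal/mol; eight in ten differences change by no more than 1.0 kcal/mol; of 136 pairs with a lower member in the gas phase, that member is still the lower in the conductor-like model of acetonitrile in 129, the other one in none, and the call is too close in 7; that count includes this pair.

For a pair of the class that was not counted, estimate the difference in the conductor-like model of acetonitrile by the one in the gas phase; eight times out of ten the two lie within 1.0 kcal/mol; the lower member stays the lower in 129 of 136 pairs that can be ranked; single reaction energies are shifted no more than differences in this class: 0.4 kcal/mol against 0.5 kcal/mol in the median; what is measured is the change of medium, not the error of the continuum model.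

For this pair the rule is off by 0.6 kcal/mol, a miss within the 1.0 kcal/mol that covers eight pairs in ten; the 4-acetylphenyl member stays the lower member, in the gas phase and in the conductor-like model of acetonitrile.

How often such an estimate holds was counted on some computed cases of the class; for further cases it may hold less often.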